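Bonds to make and break in `OCc1c[cH:9][cH:2][cH:10][c:8]1[O:11][CH2:1][CH:7]=[CH2:4]>>OCC1=C[CH:9]=[CH:2][C@H:10]([CH2:4][CH:7]=[CH2:1])[C:8]1=[O:11]`: C10-C4 forms and O11-C1 breaks. Note to self: read the labels off the structures before anything else. The reactant is a benzene ring with two neighbouring substituents. C8 carries O11, and the ring carbon on the other side of C8 from C10 carries the hydroxymethyl group. C10 is a plain ring carbon with its hydrogen, and C2 and C9 continue round the ring from it. O11 ties the ring to an allyl chain: C1 is the methylene on oxygen, C7 the middle carbon, C4 the terminal alkene carbon. So the new bond joins the terminal carbon of the chain to the ring carbon next to C8.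

Now the double bonds. In the chain, C7-C4 drops to a single bond and C1-C7 rises to a double bond. The alkene has moved one carbon along, and the chain is an allyl group again, attached the other way round. At the oxygen, C8-O11 rises to a double bond and C10-C8 drops to a single bond. C8 is now a ketone carbon. Further round the ring, C10-C2 drops to a single bond and C2-C9 rises to a double bond. The product is a cyclohexadienone: the six-membered carbon ring survives, but it stops being a benzene ring. C10 now holds a hydrogen and the allyl group, and it is a stereocentre as drawn. The hydroxymethyl group keeps all its bonds.

At the transition state six of the eight labelled atoms form a ring, C10, C8, O11, C1, C7 and C4, and its shape is a boat. C2 and C9 stand outside that ring, and so does the change at C2-C9.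

Each number in a solvent rests on single points at the gas-phase geometries, in electronic energy at B3LYP-D3(BJ)/def2-SVP, and is set against the gas phase; the barrier is counted from the minimum at the reactant end of the path; up to 0.5 kcal/mol counts as about the same. For this rearrangement the calculation finds a barrier of 32.8 kcal/mol in the gas phase. For acetonitrile, the conductor-like model lowers the barrier by 0.8 kcal/mol; SMD lowers it by 0.4 kcal/mol: the second counts as about the same as in the gas phase. For toluene, the conductor-like model lowers the barrier by 0.4 kcal/mol; SMD lowers it by 0.2 kcal/mol: both count as about the same as in the gas phase. Acetonitrile and toluene leave the barrier about where the other does, 0.4 kcal/mol apart, both in the conductor-like model. By charge is meant the IAO charge. The labelled atoms as drawn are C1, C7 and C4 of the allyl chain, the ether oxygen O11, and the ring carbons C8, C10, C2 and C9, and the bonds that change at them are C10-C4, O11-C1, C8-O11, C1-C7, C10-C8, C7-C4, C10-C2 and C2-C9. The labelled atoms bear 0.20 e more charge, whatever its sign, at the transition state than at the reactant end of the path. Of every 100 steps computed alike whose labelled atoms bear over 0.10 e more charge, signs aside, at the transition state, acetonitrile in the conductor-like model lowers the barrier in 71, leaves it about the same in 20 and raises it in 9: this step is one of the 71 with the lower barrier; in SMD acetonitrile leaves this step's barrier about the same. This step's gas-phase barrier is better taken from ωB97M-V/def2-TZVP, which on the same geometries gives 41.3 kcal/mol.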